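Look at what sits on the reacting atoms of the two partners, `Fc1ccccc1[C:2]#[N+:6][S-:5]` and `CO[CH:4]=[CH2:8]`. In the sulfur-bearing partner, a benzene ring with fluorine on the position next to its point of attachment is bonded to C2. C2 is triply bonded to N6, which bears a formal plus charge, and N6 holds S5, a terminal sulfur with a formal minus charge. The chain of C2, N6 and S5 is a nitrile sulfide: a three-atom unit with the aryl group on its carbon end and nothing further on its sulfur end. The other partner is methyl vinyl ether. C4 carries the methoxy group and one hydrogen, and C8 is the methylene end of the C4-C8 double bond.

The product as drawn is `CO[C@@H:4]1[C:2](c2ccccc2F)=[N:6][S:5][CH2:8]1`. It holds a ring of five atoms, with sulfur and nitrogen bonded to each other. Walk round it: C2 to N6, N6 to S5, S5 to C8, C8 to C4, and C4 back to C2. Two bonds form in this step. C2-C4 is the new bond joining the aryl-bearing carbon to the methoxy-bearing carbon, and S5-C8 is the new bond joining the sulfur to the methylene end. C2-N6 drops to a double bond, and C4-C8 drops to a single bond. Nothing leaves: every atom of both partners ends up in the product. The formal charges on N6 and S5 are gone from the drawn product. C4 is now a stereocentre, with the methoxy group, a hydrogen, C2 and C8 around it, and the fluorinated ring stays on C2, now an imine carbon. How high is the pass from the two partners to this ring?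

Energies are electronic, at B3LYP-D3(BJ)/def2-SVP; the barrier is counted from the complex of the two partners; each number in a solvent rests on single points at the gas-phase geometries and is set against the gas phase; 0.5 kcal/mol or less counts as about the same. For this step the calculation gives a barrier of 17.0 kcal/mol in the gas phase. For acetonitrile, the conductor-like model raises the barrier by 0.8 kcal/mol; SMD raises it by 0.7 kcal/mol. For toluene, the conductor-like model raises the barrier by 0.4 kcal/mol; SMD raises it by 0.5 kcal/mol: both count as about the same as in the gas phase. In the conductor-like model the barrier comes out about the same in acetonitrile and in toluene: 0.4 kcal/mol apart. By charge is meant the IAO charge. The labelled atoms are C2, the carbon bearing the fluorinated ring, N6, S5, C4, the carbon bearing the methoxy group, and C8, the methylene end; at them C2-C4 and S5-C8 form, C2-N6 drops to a double bond and C4-C8 drops to a single bond. The labelled atoms bear about as much charge, whatever its sign, at the transition state as at the reactant end of the path. Take 100 steps computed alike whose labelled atoms bear about as much charge, signs aside, at the transition state: acetonitrile in the conductor-like model lowers the barrier in 48 of them, leaves it about the same in 35 and raises it in 17; this step is among the 17 with the higher barrier; in SMD acetonitrile raises this step's barrier.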